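Take a look at the step on the board today: `C[CH:1](C)[C:6](=O)[O:5][C:3](=O)O>>C[CH:1](C)[C:3](=O)O.O=[C:6]=[O:5]`. What came to the forecaster's mind on seeing these structures? The forecaster reasoned that one molecule was falling into two through an alkyl shift across the bridging oxygen.

Read the drawing with me. C1 carries two methyl groups and is bonded to C6. C6 bears a carbonyl oxygen and is bonded to the bridging oxygen O5, and O5 is bonded to C3. C3 bears a hydroxyl group and a second carbonyl oxygen. C1-C6 breaks, C3-O5 breaks, and C1-C3 forms. C6-O5 rises to a double bond. You end with C1 on C3 in the acid `CC(C)C(=O)O`, and C6 and O5 leave as carbon dioxide, `O=C=O`.

How hard should such a shift be? The forecaster reasoned that the moving carbon had no lone pair and no pi system to hold two partial bonds at once. The forecaster judged the geometry of four centres intrinsically unfavourable. Losing carbon dioxide should give a large driving force, but that force should not lower the barrier much. So the forecaster expected a difficult shift.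

What should the bonds look like at the top of that climb? The forecaster reasoned that the alkyl carbon had to be largely detached before C3 could accept it, so C1-C6 should be stretched well past a normal single bond. C3-O5 was expected to lengthen as well, since O5 should be pushed out as C1 arrived. The forecaster pictured the forming and breaking bonds at comparable stages and the departing carbon dioxide still bent; it concluded that the transition state should be central.

Now open the calculation and begin with the carbon that C1 is leaving. The optimised structure has C1-C6 at 1.52 Å at the reactant end of the path and C1-C6 at 1.99 Å at the transition state. The forecast of 2.10 Å for C1-C6 came out 0.11 Å too long, which counts as a hit.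

And the link between O5 and C3? Here you read C3-O5 at 1.34 Å at the reactant end of the path and C3-O5 at 1.78 Å at the transition state. The forecast of 1.85 Å for C3-O5 came out 0.07 Å too long, which counts as a hit.

What about the bond being made? C1-C3 at the transition state, 1.98 Å, and C1-C6, 1.99 Å, are about the same. For comparison, take C1-C3 at 1.52 Å at the product end of the path.

Which motion carries the atoms over the top? The saddle point has a single imaginary frequency of 818i cm-1. Of the stretching of the three forming and breaking bonds in the imaginary mode, C1-C6 makes up 42%. Of the stretching of the three forming and breaking bonds in the imaginary mode, C3-O5 makes up 30%. Of the stretching of the three forming and breaking bonds in the imaginary mode, C1-C3 makes up 28%. Along the path the bonds change in one stage.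

So how high is this climb? What follows is electronic energy at M06-2X/def2-TZVP on geometries from B3LYP-D3(BJ)/def2-SVP in the gas phase wherever nothing else is named, with each barrier counted from the minimum at the reactant end of the path. The barrier in electronic energy above the minimum at the reactant end of the path in the gas phase, always with the saddle point and the minima on both sides as optimised at B3LYP-D3(BJ)/def2-SVP, comes to 81.3 kcal/mol at B3LYP-D3(BJ)/def2-SVP, 83.7 kcal/mol at ωB97M-V/def2-TZVP and 85.2 kcal/mol at M06-2X/def2-TZVP. The blind forecast of 52.0 kcal/mol for the barrier in electronic energy above the minimum at the reactant end of the path at M06-2X/def2-TZVP//B3LYP-D3(BJ)/def2-SVP in the gas phase came out 33.2 kcal/mol too low. For the whole step, you can set beside that a reaction energy in electronic energy between the minima at the two ends of the path at M06-2X/def2-TZVP//B3LYP-D3(BJ)/def2-SVP in the gas phase that comes to -17.5 kcal/mol.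

Let us look inside the saddle point next. One convention comes along with that: charges are IAO charges and bond orders are Wiberg bond orders in the IAO basis, at B3LYP-D3(BJ)/def2-SVP. You find a C1-C3 bond order of 0.40 at the transition state, a C1-C6 bond order of 0.41 and a C3-O5 bond order of 0.37. The link that is becoming part of carbon dioxide shows a C6-O5 bond order of 1.43. Look at the two bonds that are breaking: the bond order of C1-C6 at the transition state, 0.41, and that of C3-O5, 0.37, are about the same.

What do the atoms carry? Compare -0.13 e on C1 at the reactant end of the path with -0.22 e on C1 at the transition state. At the oxygen, compare -0.33 e on O5 at the reactant end of the path with -0.39 e on O5 at the transition state. The two carbons that lose their partners have 0.53 e on C6 at the reactant end of the path and 0.67 e on C3, and at the saddle point they have 0.60 e on C6 at the transition state and 0.61 e on C3.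

How far has each bond come on its way to the product? C1-C3 has covered 41% of the way to its product bond order. C1-C6 has covered 58% of the way to its product bond order. C3-O5 has covered 64% of the way to its product bond order. Put two of these side by side and you can say this much: at the transition state, C3-O5 is further along than C1-C3.

And the step as a whole? The three forming and breaking bonds have made 54% of their change in bond order on average at the transition state. The blind forecast that the transition state would be central holds: the saddle point is central.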